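The reaction `FC(F)(F)[C:6]#[CH:5].C[B:4](C)[Cl:9]>>C[B:4](C)/[C:6](C(F)(F)F)=[CH:5]\[Cl:9]` calls for two new bonds, C6-B4 and C5-Cl9, and for the loss of one, B4-Cl9. As drawn, from left to right, this step is a haloboration of an alkyne, boron and the halogen adding to one side over four centres. The left side holds two separate molecules. One is the terminal alkyne `[CH:5]#[C:6]C(F)(F)F`: C5 carries a hydrogen, and C6 carries a trifluoromethyl group. The other is `C[B:4](C)[Cl:9]`, a neutral borane in which B4 has three neighbours, namely two methyl groups and Cl9. The right side holds a single molecule, the substituted alkene `C[B:4](C)/[C:6](=[CH:5]\[Cl:9])C(F)(F)F`, which contains every atom of both reactants. C6-C5, a triple bond on the left, is drawn as a double bond here. C6 now has three neighbours: C5, the carbon of the trifluoromethyl group and B4. C5 has C6, Cl9 and its hydrogen as neighbours. B4 again has three neighbours, with C6 in the place that Cl9 held. The double bond carries its substituents in a fixed arrangement as drawn: B4 and Cl9 lie on the same side of C6-C5, and the trifluoromethyl group and the hydrogen lie on the other. A reaction energy is the difference between the separate, relaxed molecules of the two sides; the geometries come from B3LYP-D3(BJ)/def2-SVP and stay the same at both levels; electronic energies in the gas phase are used throughout. This step's reaction energy is -22.7 kcal/mol at B3LYP-D3(BJ)/def2-SVP and -18.5 kcal/mol at B3LYP-D3(BJ)/def2-TZVP; the shift is +4.2 kcal/mol. Within the class, over 62 counted steps, the shift has its median at +3.1 kcal/mol; +2.4 kcal/mol to +4.0 kcal/mol holds eight of ten; this step is among those counted and lies over that span. As to a further step of the class, the reaction energy at B3LYP-D3(BJ)/def2-TZVP is estimated as the one at B3LYP-D3(BJ)/def2-SVP plus 3.1 kcal/mol, allowing 0.9 kcal/mol (how far the span above reaches from its median); the margin tells how well the one level can stand in for the other in this class, not how accurate either is. Applied to this step, the rule turns -22.7 kcal/mol into -19.6 kcal/mol (plus 3.1 kcal/mol); the value computed at B3LYP-D3(BJ)/def2-TZVP is -18.5 kcal/mol; 1.1 kcal/mol apart, outside the margin.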